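Look at the labels in `CC(=O)[N-:5][N+:6](C)=[CH2:8].C[Se][CH:2]=[CH2:1]>>C[Se][C@H:2]1[CH2:8][N:6](C)[N:5](C(C)=O)[CH2:1]1`: you have to make C8-C2 and N5-C1, and what do you have to break? The step drawn here, read from left to right, is a 1,3-dipolar cycloaddition of an azomethine imine to an alkene. What has to break, then? No bond comes apart outright: C8-N6 drops to a single bond, and C2-C1 drops to a single bond. Now, what are the molecules on the left? One is `[CH2:8]=[N+:6](C)[N-:5]C(C)=O`, the azomethine imine: C8 is its methylene end, N6 is its middle atom, with a formal plus charge and a methyl group, and N5 is its other end, with a formal minus charge and an acetyl group. The other is `[CH2:1]=[CH:2][Se]C`, the alkene: C1 is its methylene end, and C2 carries the methylseleno group and one hydrogen. And on the right? You find a single molecule, `C[Se][C@H:2]1[CH2:8][N:6](C)[N:5](C(C)=O)[CH2:1]1`, with a five-membered ring of three carbons and two nitrogens. Which ends have met? The methylene end of the dipole is bonded to the carbon with the methylseleno group, and the nitrogen with the acetyl group is bonded to the methylene end of the alkene. The formal charges on N5 and N6 are gone on the product side. C2 is drawn as a stereocentre there, with its configuration marked. The class is one in which two molecules become one; the two reaction energies told here are taken between the separate, relaxed molecules of the two sides, as the product side's energy less the reactant side's; the geometries, the harmonic frequencies and the energies all come from one level, B3LYP-D3(BJ)/def2-SVP in the gas phase. For this step the calculation gives a reaction energy of -46.0 kcal/mol in electronic energy and of -41.4 kcal/mol with zero-point energy: its correction is +4.6 kcal/mol. Every vibration keeps some energy even at absolute zero, its zero-point energy; one molecule made from two has more vibrations than the two had together. For the 22,029 computed steps of whatever class in which two molecules become one, the largest with 28 non-hydrogen atoms, the median of the corrections is +4.5 kcal/mol and four in five fall between +3.4 kcal/mol and +5.6 kcal/mol; a step of an unknown class can go by this: add 4.5 kcal/mol to its electronic reaction energy, give or take 1.1 kcal/mol. That count is mostly of cycloadditions, though, and a whole class of any kind can lie outside its margin. In this class by itself 238 steps are counted: a median correction of +4.7 kcal/mol, with four in five from +4.3 kcal/mol to +5.1 kcal/mol; the step told here stands inside that range. To estimate the reaction energy with zero-point energy of a further step of this class, add 4.7 kcal/mol to its electronic reaction energy and allow 0.4 kcal/mol, as far as that range reaches from the median; the two margins come from how far the corrections scatter; the error of the level itself is in neither. On this step, by the count of molecules alone, -46.0 kcal/mol plus 4.5 kcal/mol gives -41.5 kcal/mol, 0.1 kcal/mol from the computed -41.4 kcal/mol: inside the count's margin of 1.1 kcal/mol. By the class's median, -46.0 kcal/mol plus 4.7 kcal/mol, the estimate for this step is -41.3 kcal/mol: a gap of 0.1 kcal/mol to the computed -41.4 kcal/mol, inside the class's margin of 0.4 kcal/mol; here the two rules come equally near.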